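Question: how high is the barrier of the step `C/[C:1](O)=[C:7](/N)[CH2:6][CH:4]=O>>C[C:1]1(O)[C:7](N)([CH:4]=O)[CH2:6]1` in two kinds of calculation, and where does this step stand among the steps of its class?

C1 and C7 are the two carbons of the double bond in the reactant, and each bears a group with a heteroatom: C1 carries a hydroxyl group and a methyl group, C7 an amino group and the methylene carbon C6. Steps of two public data sets, computed anew, with the same pattern of forming, breaking and order-changing bonds between the same elements make up its class.

The reactant `C/[C:1](O)=[C:7](/N)[CH2:6][CH:4]=O` is an open chain of five carbons. The methyl group stands at one end and the aldehyde carbon C4 at the other, with its doubly bonded oxygen and its hydrogen. C6 lies between C7 and C4, and this places the aldehyde group one carbon away from the double bond.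

Four bonds take part in the step. C6-C1 forms and joins the methylene carbon to the carbon bearing the hydroxyl group. C7-C4 forms and joins the aldehyde carbon to the carbon bearing the amino group. C6-C4 breaks and separates the aldehyde carbon from the methylene carbon that bore it. C1-C7 drops to a single bond. The aldehyde carbon keeps its oxygen and its hydrogen throughout. At the saddle point the reacting atoms form a ring of four atoms.

New in the product `C[C:1]1(O)[CH2:6][C:7]1(N)[CH:4]=O` is a three-membered ring of C1, C7 and C6, in which C1 bears the hydroxyl and methyl groups, C7 bears the amino and aldehyde groups, and C6 remains a methylene group.

Both barriers are electronic energies in the gas phase, counted from the minimum at the reactant end of the path, on geometries from B3LYP-D3(BJ)/def2-SVP. At B3LYP/def2-SVP this step's barrier is 69.1 kcal/mol, at B3LYP-D3(BJ)/def2-SVP 68.8 kcal/mol: a move by -0.3 kcal/mol. Eight of ten of the 256 steps of its class computed alike show a move between -1.8 kcal/mol and +0.2 kcal/mol, with a median of -0.5 kcal/mol: this step lies inside that span. Between B3LYP/def2-SVP and B3LYP-D3(BJ)/def2-SVP the class's median move is small, -0.5 kcal/mol: on a next step of this class computed alike it is the allowance that counts: 1.3 kcal/mol around the barrier at B3LYP/def2-SVP with the median added, as in eight of ten or more of these steps. For this step too the sum came within the allowance: 68.6 kcal/mol, 0.2 kcal/mol from its barrier at B3LYP-D3(BJ)/def2-SVP; without the median added the miss is 0.3 kcal/mol; this step is one of the 256 steps counted.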